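Start at the reactant end of the path: `FC(F)(F)Oc1c[n:8][c:4]([N:9]=[N+:6]=[N-:5])cn1>>FC(F)(F)Oc1c[n:8]2[n:5][n:6][n:9][c:4]2cn1`. The reactant has one six-membered ring, with four carbons and two nitrogens in it. One ring carbon bears an oxygen with a trifluoromethyl group on it, and that group and its oxygen are drawn the same on both sides. C4 bears the azide chain: N9 is bonded to C4, N6 stands in the middle with a formal plus charge, and N5 stands at the open end with a formal minus charge. N8 is the ring nitrogen bonded to C4. The chain end N5 and the ring atom N8 are the two atoms to be joined, so N8-N5 is the one bond drawn as forming, and no bond is drawn as breaking.

The product has a five-membered ring fused to the six-membered one. The atoms of the new ring are N8, N5, N6, N9 and C4. The three nitrogens of the chain all end up in it, with N8 as the fourth nitrogen and C4 as the only carbon there.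

As drawn, from left to right, this step is an azide-tetrazole ring closure. Along the path the bonds change in one stage.

For the bookkeeping, the bond orders are of Wiberg's kind, in the IAO basis. Between the two ends of the path the computed order of C4-N9 goes up and that of N6-N5 goes down.

One convention to fix here: what follows is electronic energy at B3LYP-D3(BJ)/def2-SVP in the gas phase wherever nothing else is named, with each barrier counted from the minimum at the reactant end of the path.

Now to N8 and N5, the atoms of the new bond. 3% into the stretch of the path in which the bonds change, the electronic energy at B3LYP-D3(BJ)/def2-SVP in the gas phase stands at 15.9 kcal/mol above the minimum at the reactant end of the path; N8-N5 is 2.41 Å long (bond order 0.10).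

Where does the transition state lie? The transition state lies at 53% of the stretch of the path in which the bonds change.

How high does it stand? The climb to it comes out as a barrier in electronic energy above the minimum at the reactant end of the path at B3LYP-D3(BJ)/def2-SVP in the gas phase that comes to 23.8 kcal/mol. Beside that stands a barrier in electronic energy above the minimum at the reactant end of the path at ωB97M-V/def2-TZVP//B3LYP-D3(BJ)/def2-SVP in the gas phase that comes to 22.9 kcal/mol.

How far has the bond change come at that saddle point? Judged by how far the bond change has come at the transition state, 40% (under 40% early, over 60% late), the transition state is central; the per cent of the stretch says where it lies on the way, which is another measure.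

At what place in the stretch does N8-N5 reach the midpoint of its change? N8-N5 is half changed at 62% of the stretch of the path in which the bonds change.

What do N8 and N5 look like near the close of the stretch? 95% into the stretch of the path in which the bonds change, the electronic energy at B3LYP-D3(BJ)/def2-SVP in the gas phase stands at 11.7 kcal/mol above the minimum at the reactant end of the path; N8-N5 is 1.45 Å long (bond order 1.11). The point at 95% of that stretch is not the path's end: its energy stands 5.7 kcal/mol above the minimum at the product end of the path. The step carries a reaction energy of 6.0 kcal/mol in electronic energy between the minima at the two ends of the path at B3LYP-D3(BJ)/def2-SVP in the gas phase.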